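`C[C:8](=[O:2])[C:3](C1OCCO1)=[C:9]=[O:1].C[CH:10]=[O:4]>>C[C:8]1=[C:3](C2OCCO2)[C:9](=[O:1])[O:4][C@@H:10](C)[O:2]1`

`CC(=O)[C:3]([C:8](C)=[O:2])=[C:9]=[O:1].C[CH:10]=[O:4]>>CC(=O)[C:3]1=[C:8](C)[O:2][C@@H:10](C)[O:4][C:9]1=[O:1]`

The two reactions shown share their class: either one, taken from left to right as drawn, is a [4+2] cycloaddition of an alpha-oxoketene with a carbonyl compound to a 1,3-dioxin-4-one.

The single change between the two structures lies on C3: the 1,3-dioxolan-2-yl member carries a 1,3-dioxolan-2-yl group there, the acetyl member an acetyl group. On the left-hand side of each reaction stand two molecules. One is the ketene, in which C3 is double-bonded to C9, C9 is double-bonded to O1, and C3 is also joined to the carbonyl carbon C8, which bears O2 and a methyl group. In the acetyl member C3 holds two acetyl groups, and the one containing C8 and O2 is the one whose atoms enter the ring. The other molecule is acetaldehyde, with its carbonyl bond C10-O4. The right-hand side of each reaction is one molecule with a six-membered ring running O2, C10, O4, C9, C3, C8. In both members O2-C10 and C9-O4 are new bonds. C8-C3 rises to a double bond, while O2-C8, C3-C9 and C10-O4 each drop to a single bond. No bond is lost outright. The changed group stands on C3 on both sides, an atom whose bonds change, next to C8 and C9; on the right-hand side it is a substituent on the ring.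

The reaction energies compared are electronic ones, for the gas phase; both reaction energies are defined alike: the difference between the separate, relaxed molecules of the two sides, with the left-hand side subtracted; which member has the lower, that is the more negative, reaction energy is said only for differences above 1.0 kcal/mol; structures are not part of the comparison: reactants and products are those optimised at B3LYP-D3(BJ)/def2-SVP for both levels.

At B3LYP-D3(BJ)/def2-SVP the 1,3-dioxolan-2-yl member shows a reaction energy of -34.6 kcal/mol, the acetyl member one of -33.7 kcal/mol: too close to call, the difference being 0.9 kcal/mol.

For the reaction energy at ωB97M-V/def2-TZVP the calculation returns -33.3 kcal/mol for the 1,3-dioxolan-2-yl member and -31.7 kcal/mol for the acetyl member: a difference of 1.6 kcal/mol, and the 1,3-dioxolan-2-yl member lies lower.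

On paper, the acetyl member's reaction forwards and the 1,3-dioxolan-2-yl member's backwards add up to an exchange, whose energy is the acetyl member's reaction energy less the 1,3-dioxolan-2-yl member's.

Putting ωB97M-V/def2-TZVP in place of B3LYP-D3(BJ)/def2-SVP shifts the 1,3-dioxolan-2-yl member's reaction energy by +1.3 kcal/mol and the acetyl member's by +2.0 kcal/mol: the difference goes from +0.9 kcal/mol to +1.6 kcal/mol, a change of 0.7 kcal/mol.

Within the class (824 counted pairs from 468 reactions), the median shift of a reaction energy is 1.3 kcal/mol in size, the median change of a difference 0.6 kcal/mol; eight in ten differences change by 1.4 kcal/mol or less; a lower member is named at B3LYP-D3(BJ)/def2-SVP in 551 pairs; at ωB97M-V/def2-TZVP that member stays lower in 472, gives way in 1, and the call is too close in 78; the pairs counted for the class include this pair.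

In the case of one more pair from this class, the difference at ωB97M-V/def2-TZVP can be put equal to the one at B3LYP-D3(BJ)/def2-SVP, a rule that is off by 1.4 kcal/mol or less eight times out of ten; the lower member stays the lower in 472 of 551 pairs that can be ranked; a difference changes by 0.6 kcal/mol in the median, a reaction energy on its own shifts by 1.3 kcal/mol: at least twice as much; the 1.4 kcal/mol reflects how the differences scatter, not how accurate either level is.

Carried over unchanged, this pair's difference would be off by 0.7 kcal/mol, within the 1.4 kcal/mol allowed; the call is too close at B3LYP-D3(BJ)/def2-SVP; at ωB97M-V/def2-TZVP the lower reaction energy belongs to the 1,3-dioxolan-2-yl member.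

How often such an estimate holds was counted on some computed cases of the class; for further cases it may hold less often.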